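`Fc1ccc(-c2n[nH]cc2[CH:3]=[O:1])cc1.[MnH:5]<-1<-2(<-[C-]#[O+])(<-[C-]#[O+])<-[NH:6](CC[P:4]1(c1ccccc1)c1ccccc1)CC[P:8]2(c1ccccc1)c1ccccc1`

On both sides of the step, N6, P4 and P8 stay on Mn5, and the fluorophenyl and pyrazole rings of the aldehyde stay whole. The step, in which a manganese hydride complex meets a pyrazole aldehyde, is drawn here: `Fc1ccc(-c2n[nH]cc2[CH:3]=[O:1])cc1.[MnH:5]<-1<-2(<-[C-]#[O+])(<-[C-]#[O+])<-[NH:6](CC[P:4]1(c1ccccc1)c1ccccc1)CC[P:8]2(c1ccccc1)c1ccccc1>>[Mn+:5]<-1<-2(<-[P:8](CC[NH:6]2CC[P:4]1(c1ccccc1)c1ccccc1)(c1ccccc1)c1ccccc1)(<-[C-]#[O+])<-[C-]#[O+].Fc1ccc(-c2n[nH]cc2[CH2:3][O-:1])cc1`

The change drawn is a hydride transfer from manganese to a carbonyl carbon, which gives an ion pair. What sits on the metal? The ligands on Mn5 at the start include two carbon monoxide ligands and an amine pincer with two diphenylphosphino arms, and H5 sits there as the hydride. In the aldehyde, C3 carries O1 and is bonded to the pyrazole ring, which also holds the fluorophenyl group. OrbMol v2 (a neural network potential) produced both energies and geometries. The two drawn molecules make up one complex at the start. As the drawing has it, C3-H5 forms while Mn5-H5 breaks. For the electrons, one further choice applies: the complex was taken as a singlet throughout.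

The forecaster saw the structures, the type of step, the method and a remark on the start, but no number. The forecaster judged the metal electron-rich, with the amine and the phosphine arms making H5 quite basic and the carbon monoxide ligands tempering this somewhat. It rated C3 a moderate acceptor, its electrophilicity lowered a little by the electron-rich pyrazole ring and helped only weakly by the fluoroaryl group. It took H6 on N6 as the key feature, reasoning that a hydrogen bond to O1 would strengthen as charge built there, guiding the aldehyde into place and stabilising the developing alkoxide. It reasoned that separating charge in the gas phase was costly, but that a tight pair held by a strong hydrogen bond and electrostatic attraction would limit the cost, and it expected a moderately uphill step. It judged the start to be a hydrogen-bonded complex and counted the barrier from that stabilised minimum, placing the saddle only a little above the product energy. Because the step ran uphill, it expected a fairly late saddle, with C3-H5 well shortened and Mn5-H5 clearly stretched.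

What did the calculation find? C3-H5 is 1.58 Å at the saddle, and Mn5-H5 measures 1.71 Å at the saddle. Now the forecast can be marked on these lengths. The guess for C3-H5 in the transition state, 1.55 Å, came out 0.03 Å too short, and on Mn5-H5 at the saddle the forecaster offered 1.78 Å, which is 0.07 Å too long. The contact that the forecaster singled out is present as well. O1···H6 comes to 1.73 Å in the transition structure, and N6-H6 is 1.03 Å at the saddle. The carbonyl bond and the pincer complete the picture. At the transition state O1-C3 is 1.26 Å, and at the saddle point Mn5-P8 reads 2.25 Å. Mn5-N6 is 2.13 Å at the saddle point, and Mn5-P4 is 2.24 Å at the saddle. Bond lengths at the start and the end are left out, as too few were checked.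

A reader of the end structure needs further facts. The drawing omits it, but at the end H5 is still held by Mn5 as well. At the end H6 is still on N6 and holds O1, and the two ions lie together as a pair.

Energies come last in this answer. OrbMol v2 approximates ωB97M-V/def2-TZVPD; a small network taught at that level on similar steps corrected its electronic energies. The electronic energies include no zero-point energy, and a hydrogen moves in this step. Barriers count from the starting form, as gas-phase electronic energy. The path passes through a saddle point 8.6 kcal/mol above the start. Only one starting arrangement and conformer of the partners was followed. On this point the mark reads as follows: the guess for the barrier, 14.0 kcal/mol, came out 5.4 kcal/mol too high. The second minimum sits 6.6 kcal/mol above the first, which leaves a return barrier of 2.0 kcal/mol. For the end minus the start the guess came to 8.0 kcal/mol, 1.4 kcal/mol too high. In one direction, forward or back, the barrier is near the method's error.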